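I look at the drawn structures before anything else: `c1cccnc1-c1[c:9]c(sc1)N(C(c1ccccc1)=O)C[CH:7]=[CH2:1]>>n1ccccc1-c1csc2N(C[C@@H:7]([CH2:1])[c:9]12)C(=O)c1ccccc1`. C9 is a thiophene ring carbon and carries the unpaired electron. One neighbour of C9 bears the pyridyl ring. The other neighbour bears the nitrogen. That nitrogen carries a benzoyl group and the allyl group. C7 is the inner alkene carbon of the allyl group, and C1 is its terminal methylene. The step is an attack of an aryl radical on an allyl group that closes a five-membered ring. Now I commit to the bond list. C7-C9 forms. C1-C7 becomes single. In the product the unpaired electron sits on C1.

What should the barrier be? The forecaster reasoned that a strong new carbon-carbon bond would replace an alkene pi bond. It expected a strongly exothermic step with an early transition state and a long forming bond. The forecaster reasoned that the outer angles at the thiophene carbons would splay and push C9 away from the nitrogen substituent. The forecaster reasoned that the partly planar amide nitrogen would make the allyl arm twist toward the radical orbital. The forecaster concluded that both features would raise the barrier somewhat.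

Now the new bond. The calculation returns C7-C9 of length 2.26 Å in the transition structure, with C1-C7 measuring 1.35 Å in the transition structure. The guess of 2.30 Å for C7-C9 ended up 0.04 Å too long.

Now the alkene bond. I set C1-C7 at 1.32 Å in the path's first minimum beside C1-C7 measuring 1.49 Å at the end of the path. I also note a C7-C9 separation of 1.51 Å at the end of the path.

Energies come next. Barriers start from the reactant-side minimum, as gas-phase electronic energy. The source of geometries and energies is OrbMol v2, which is a neural network potential. For the height I get a 3.8 kcal/mol barrier. The blind forecast of 7.0 kcal/mol for the barrier was 3.2 kcal/mol too high. The barrier is that of one initial conformer.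

One question remains: where does the step finish? The step finishes with a -30.5 kcal/mol reaction energy, from one end of the path to the other. The potential stands in for ωB97M-V/def2-TZVPD.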